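`COc1ccc([C:7]#[N+:1][CH2-:8])cc1.FC(F)C[C:9]#[CH:5]>>COc1ccc([C:7]2=[N:1][CH2:8][C:9](CC(F)F)=[CH:5]2)cc1`

`[CH:7]#[N+:1][CH2-:8].FC(F)C[C:9]#[CH:5]>>FC(F)C[C:9]1=[CH:5][CH:7]=[N:1][CH2:8]1`

The two reactions shown share their class: either one, taken from left to right as drawn, is a 1,3-dipolar cycloaddition of a nitrile ylide to an alkyne.

The alkyne is the same in the 4-methoxyphenyl member and in the hydrogen member: a triple bond between C9 and C5, with a hydrogen on C5 and a difluoroethyl group on C9. The left-hand side of each reaction holds two separate molecules, this alkyne and a nitrile ylide. The ylide is a chain of C7, N1 and C8, with a triple bond at N1, a formal positive charge on N1 and a formal negative charge on the methylene carbon C8. The right-hand side of each reaction holds one molecule with a five-membered ring. The ring runs C7, N1, C8, C9, C5 and back to C7. Two bonds stand there that the left-hand side does not have: C7-C5 forms and C8-C9 forms. C5-C9 drops to a double bond, and the triple bond at N1 is a double bond on the right-hand side. The formal charges on N1 and C8 are gone, and no bond is lost outright. The one group that is changed is the group on C7: a 4-methoxyphenyl group in the 4-methoxyphenyl member, a hydrogen atom in the hydrogen member. On both sides it sits directly on C7, an atom whose bonds change. The methoxy group stands para to the benzene ring carbon bonded to C7.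

Two reaction energies within 1.0 kcal/mol of each other are too close to call; otherwise the more negative one is named as the lower; the four numbers rest on the structures optimised at B3LYP-D3(BJ)/def2-SVP, on which the harmonic frequencies are computed at the same level; only the kind of energy changes; level and medium stay B3LYP-D3(BJ)/def2-SVP and the gas phase; a reaction energy is, for both members, the difference between the separate, relaxed molecules of the two sides, left-hand side subtracted from right-hand side; the zero-point-corrected energy of a molecule is its electronic energy together with what its harmonic vibrations hold at absolute zero.

In electronic energy the 4-methoxyphenyl member shows a reaction energy of -94.3 kcal/mol, the hydrogen member one of -94.0 kcal/mol: too close to call, the difference being 0.3 kcal/mol.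

The 4-methoxyphenyl member's reaction energy in the zero-point-corrected energy amounts to -88.7 kcal/mol, the hydrogen member's to -87.6 kcal/mol; the two differ by 1.1 kcal/mol, with the 4-methoxyphenyl member the lower.

The difference, the hydrogen member's reaction energy less the 4-methoxyphenyl member's, is itself a reaction energy: that of a formal exchange, the hydrogen member's reaction run forwards and the 4-methoxyphenyl member's run backwards.

The 4-methoxyphenyl member's reaction energy shifts by +5.6 kcal/mol between electronic energy and the zero-point-corrected energy; the hydrogen member's shifts by +6.4 kcal/mol; the difference between the two changes by 0.8 kcal/mol, from +0.3 kcal/mol to +1.1 kcal/mol.

The count for this class covers 175 pairs built from 187 reactions: a reaction energy shifts by 5.7 kcal/mol in the median, a difference by 0.1 kcal/mol (sizes only); eight in ten differences change by 0.7 kcal/mol at most; of 99 pairs with a lower member in electronic energy, that member is still the lower in the zero-point-corrected energy in 93, the other one in none, and the call is too close in 6; this pair was itself counted.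

In the case of one more pair from this class, estimate the difference in the zero-point-corrected energy by the one in electronic energy; eight times out of ten the two lie within 0.7 kcal/mol; the lower member stays the lower in 93 of 99 pairs that can be ranked; the 0.1 kcal/mol of a difference compares with 5.7 kcal/mol for a reaction energy on its own: at least double; the accuracy of the harmonic treatment is not what these counts test.

In this pair the difference changes by 0.8 kcal/mol, outside the rule's 0.7 kcal/mol; no ranking can be given in electronic energy; in the zero-point-corrected energy the 4-methoxyphenyl member is the lower.

How often such an estimate holds was counted on some computed cases of the class; for further cases it may hold less often.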